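The single change: an ethoxy group on the benzene ring of `CCOc1cccc(-[c:2]2[n:6][s:1][c:7](=O)[o:3]2)c1` where `CC(=O)c1cccc(-[c:2]2[n:6][s:1][c:7](=O)[o:3]2)c1` has an acetyl group. Nothing else differs between the ethoxy member and the acetyl member. The group stands meta to the ring carbon that carries C2. It sits on no atom that gains or loses a bond and next to none of them: it is further off, with the benzene ring between it and the reacting atoms.

The step, with the ethoxy member as the example: `CCOc1cccc(-[c:2]2[n:6][s:1][c:7](=O)[o:3]2)c1>>CCOc1cccc([C:2]#[N+:6][S-:1])c1.O=[C:7]=[O:3]`. The heterocycle is a five-membered ring. Its atoms run C2, N6, S1, C7, O3 and back to C2, with an exocyclic oxygen on C7. C2-O3 breaks and S1-C7 breaks in the same step. C7 and O3 leave with the exocyclic oxygen as carbon dioxide, and C2, N6 and S1 stay on the benzene ring as a chain.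

Open for now: does a group out on the benzene ring reach the barrier at all? Does it touch the two breaking bonds at the transition state? Where does each member end up?

The barrier comes next. Energies are given in electronic energy at ωB97M-V/def2-TZVP//B3LYP-D3(BJ)/def2-SVP in the gas phase, unless something else is named, and a barrier is counted from the reactant at its lowest located minimum. Going from the acetyl member to the ethoxy member lowers the barrier in electronic energy above the reactant at its lowest located minimum at ωB97M-V/def2-TZVP//B3LYP-D3(BJ)/def2-SVP in the gas phase by 2.0 kcal/mol, from 42.3 kcal/mol to 40.3 kcal/mol.

On to each transition state. Bond orders are Wiberg bond orders in the IAO basis and charges are IAO charges, at B3LYP-D3(BJ)/def2-SVP. C2 is the atom joined to the benzene ring, and it belongs to C2-O3. The bonds to ask about are C2-O3, then S1-C7, which has neither atom joined to that ring. Which of the two has come further in the ethoxy member? At the transition state of the ethoxy member, S1-C7 is less advanced than C2-O3. And in the acetyl member? At the transition state of the acetyl member, C2-O3 is further along than S1-C7. As for the position on the path, the transition state is late in both members. Setting the two side by side at the reacting atoms, the two members are about the same in the mean share of their change in bond order that the two breaking bonds have made, the charge on C2, the charge on S1, the charge on C7, the charge on O3 and the synchronicity, all at the transition state.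

Then the end of the step, with carbon dioxide and the fragment on the benzene ring as separate molecules. The reaction energy in electronic energy between the separate, relaxed molecules of the two sides at ωB97M-V/def2-TZVP//B3LYP-D3(BJ)/def2-SVP in the gas phase for the ethoxy member, 20.9 kcal/mol, is lower than that for the acetyl member, 22.5 kcal/mol.

Last, the two barriers again: the barrier in electronic energy above the reactant at its lowest located minimum at B3LYP-D3(BJ)/def2-SVP in the gas phase for the acetyl member, 34.7 kcal/mol, is higher than that for the ethoxy member, 33.1 kcal/mol.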